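The bonds at issue in `C[N+:8](=[CH2:1])[C-:5](C1OCCO1)[CH:3]=[C:2](C)[CH3:10]>>C[N:8]([CH3:1])/[C:5](C1OCCO1)=[CH:3]\[C:2](C)=[CH2:10]` are H10-C1, which is made, and H10-C10, which is broken. The step drawn here, read from left to right, is a [1,6] shift of hydrogen from a methyl group, cis to the dipole on the far carbon of the vinyl group, to the methylene end of a vinyl azomethine ylide, giving an N-methyl-1-aminodiene. The reactant is neutral overall and carries two formal charges: plus on N8 and minus on C5. N8 bears a methyl group, a double bond to C1 and a single bond to C5. C5 holds no hydrogen; beside N8 it bears C3 and a five-membered dioxolane ring, joined through the ring carbon between the two oxygens. C3 carries one hydrogen and a double bond to C2, and C2 bears C10 and a second methyl group. The product is a neutral amine with no formal charges. N8 stands there with three single bonds, to two methyl groups and to C5, and C1 is the carbon of one of those methyl groups. N8-C1 drops to a single bond, C3-C5 rises to a double bond, C2-C3 drops to a single bond and C10-C2 rises to a double bond. C10 is a methylene carbon on the product side, bearing two hydrogens. Across the C3-C5 double bond, as drawn, N8 and C2 stand cis to each other. Electronic energies in the gas phase are used throughout; each reaction energy is taken between the reactant and the product, each at its lowest located minimum; both levels are run on one set of geometries, from B3LYP-D3(BJ)/def2-SVP. From M06-2X/def2-TZVP to ωB97M-V/def2-TZVP this step's reaction energy goes from -20.3 kcal/mol to -21.7 kcal/mol: a shift of -1.4 kcal/mol. Within the class, over 127 counted steps, shifts run from -2.6 kcal/mol to -1.0 kcal/mol in eight cases of ten, with a median of -1.7 kcal/mol; this step is among those counted and lies inside that span. As to a further step of the class, the reaction energy at ωB97M-V/def2-TZVP is estimated as the one at M06-2X/def2-TZVP less 1.7 kcal/mol, usually to within 0.9 kcal/mol, that span's farthest reach from its median; what the margin covers is the shift's spread among the counted steps, not the error of either level; in this class the margin exceeds half of the median shift (0.9 kcal/mol against 1.7 kcal/mol): eight of ten counted steps shift the same way, by anything from -2.6 kcal/mol to -1.0 kcal/mol, so the rule gives the direction rather than the size. This step by the rule: -20.3 kcal/mol less 1.7 kcal/mol comes to -22.0 kcal/mol, where ωB97M-V/def2-TZVP gives -21.7 kcal/mol; the difference, 0.3 kcal/mol, is inside the margin; without the median shift the two values lie 1.4 kcal/mol apart.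

How often such an estimate holds was counted on some computed cases of the class; for further cases it may hold less often.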